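In `Fc1ccc([C:9]#[N+:6][O-:4])cc1.CS[C:1]#[C:3]C>>CS[c:1]1[c:9](-c2ccc(F)cc2)[n:6][o:4][c:3]1C`, a para-fluorophenyl group sits on C9 of the nitrile oxide, while the alkyne carries a methylthio group on C1 and a methyl group on C3. As drawn, from left to right, this step is a 1,3-dipolar cycloaddition of a nitrile oxide to an alkyne.

The nitrile oxide `Fc1ccc([C:9]#[N+:6][O-:4])cc1` is drawn with an unbranched chain of C9, N6 and O4. A triple bond joins C9 to N6 and a single bond joins N6 to O4, with a formal positive charge on N6 and a formal negative charge on O4. The fluorine stands on the aryl ring, para to the ring carbon attached to C9. In the alkyne `CS[C:1]#[C:3]C`, a triple bond joins C1 to C3, and neither of these carbons bears hydrogen. The sulfur attached to C1 carries a methyl group of its own.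

The reacting atoms of the nitrile oxide are the two ends of its chain, and those of the alkyne are its two triple-bonded carbons. Two bonds form: C9-C1 and O4-C3. C9 therefore joins the carbon that bears sulfur, and O4 joins the carbon that bears the methyl group. At the saddle point, C1, C3, C9, N6 and O4 form a ring of five atoms.

The product `CS[c:1]1[c:9](-c2ccc(F)cc2)[n:6][o:4][c:3]1C` contains one new five-membered ring, running C1, C9, N6, O4, C3 and back to C1, and it has no formal charges. Neither C9-N6 nor C1-C3 is drawn as a triple bond there; both are now bonds of that ring. C1 bears the methylthio group, C9 the para-fluorophenyl group and C3 the methyl group.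

Barriers from the separated molecules, in electronic energy, in the gas phase, on geometries optimised at B3LYP-D3(BJ)/def2-SVP. This step's barrier reads 18.5 kcal/mol at B3LYP/def2-SVP and 10.2 kcal/mol at B3LYP-D3(BJ)/def2-SVP, a move by -8.3 kcal/mol. The class's own record, 111 steps computed alike: a median move of -6.8 kcal/mol, eight of ten from -8.5 kcal/mol to -5.2 kcal/mol: this step lies inside that span. Add the class's median to a barrier at B3LYP/def2-SVP: in eight of ten or more of these steps the sum lay within 1.7 kcal/mol of the barrier at B3LYP-D3(BJ)/def2-SVP; on a next step of the class allow for as much. For this step too the sum came within the allowance: 11.7 kcal/mol, 1.5 kcal/mol from its barrier at B3LYP-D3(BJ)/def2-SVP; with nothing added the two barriers lie 8.3 kcal/mol apart; this step is one of the 111 steps counted.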